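`CC[N:8]=[N+:1]=[N-:5].COCC[C:6]#[CH:3]`

N8-C3 and N5-C6 are the two bonds to make in `CC[N:8]=[N+:1]=[N-:5].COCC[C:6]#[CH:3]>>CC[n:8]1[n:1][n:5][c:6](CCOC)[cH:3]1`. As drawn, from left to right, this step is a 1,3-dipolar cycloaddition of an azide to an alkyne.

On the left stand two molecules. One is ethyl azide, `CC[N:8]=[N+:1]=[N-:5]`, a chain of three nitrogens with the ethyl group on N8, the formal positive charge on the middle atom N1 and the formal negative charge on the terminal atom N5. The other is `[CH:3]#[C:6]CCOC`, an alkyne at the end of a carbon chain: C3 is the terminal carbon and bears a hydrogen, and C6 bears the two-carbon chain that ends in a methyl ether. On the right stands one molecule, `CC[n:8]1[cH:3][c:6](CCOC)[n:5][n:1]1`, a triazole, whose five-membered ring holds three nitrogens and two carbons. The new bond N8-C3 joins the nitrogen with the ethyl group to the carbon with the hydrogen. The new bond N5-C6 joins the terminal nitrogen of the azide to the carbon with the chain. No bond is drawn as broken outright. C3-C6 is drawn as a triple bond in the alkyne and as a ring bond in the product, and N1-N5 and N1-N8 are each drawn as a double bond in the azide and as a ring bond in the product. The product is drawn neutral, with both formal charges of the azide gone.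

A single level serves throughout, B3LYP-D3(BJ)/def2-SVP in the gas phase, for geometries and harmonic frequencies too; each reaction energy is the difference between the separate, relaxed molecules of the two sides: what the product side has, less what the reactant side has; throughout this class two molecules become one. This step has an electronic reaction energy of -76.6 kcal/mol; with zero-point energy it stands at -71.6 kcal/mol: a correction of +5.0 kcal/mol. The correction is a change in zero-point energy, the energy that every vibration keeps even at absolute zero: one molecule made from two has more vibrations than the two had together. Leaving the class aside and counting all 22,029 computed steps in which two molecules become one, none larger than 28 non-hydrogen atoms, around a median of +4.5 kcal/mol, four in five of the corrections lie from +3.4 kcal/mol to +5.6 kcal/mol; so a step of no known class is estimated by its electronic reaction energy plus 4.5 kcal/mol, with 1.1 kcal/mol as the margin. That count is mostly of cycloadditions, though, and a whole class of any kind can lie outside its margin. For the 427 steps counted in this class alone the correction has a median of +4.9 kcal/mol and spans +4.3 kcal/mol to +5.3 kcal/mol in four cases of five; this step lies inside that range. The reaction energy with zero-point energy of a further step of this class is estimated by its electronic reaction energy plus 4.9 kcal/mol, the margin being 0.6 kcal/mol, that range's farthest reach from its median; both margins are on the correction between the two kinds of energy, neither on the level's own error. For this step the count of molecules alone leads to -72.1 kcal/mol, the calculation to -71.6 kcal/mol: a gap of 0.5 kcal/mol, inside the count's margin of 1.1 kcal/mol. Worked with the class's median, -76.6 kcal/mol plus 4.9 kcal/mol comes to -71.7 kcal/mol, 0.1 kcal/mol from the computed -71.6 kcal/mol, inside the class's margin of 0.6 kcal/mol; the nearer estimate is the class's.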